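I start where the forecaster started, with the two drawings side by side. The reactant is `C/[N:7]=[CH:6]\[N:8]=[C:2]=N`, an open chain. The product is `[H]/N=C1/C2N(C)N12`, two three-membered rings sharing an edge. The forecaster thought first of how different these two skeletons are. It reasoned that the open chain costs nothing to hold and that the doubly ring-closed product would lie at much greater energy. From that the forecaster concluded that the reaction should be a steep climb.

I follow its next step. The forecaster pictured the two double bonds adding across each other as the chain closes on itself. It reasoned that such a four-centre closure would be unfavourable in orbital terms. It thought that the methyl group on N7 would offer no electronic help. It argued that N8 and N7 each carry a lone pair and that pushing them toward each other should cost extra. The forecaster concluded that the barrier should be very high, beyond what pericyclic reactions usually ask.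

Then the look of the saddle point. The forecaster reasoned that a product so high in energy should pull the transition state toward itself. It expected both new bonds to be fairly short there already. It guessed that the carbon-carbon contact would still be the longer of the two, since it thought that nitrogen atoms are smaller.

Now I work through the structure myself. I read the labels off `C/[N:7]=[CH:6]\[N:8]=[C:2]=N>>[H]/N=[C:2]1\[N:8]2[N:7](C)[CH:6]12`. C6 is the carbon between N7 and N8. C2 is the cumulated carbon next to N8. C6-C2 forms. N8-N7 forms. C6-N7 drops to a single bond, and N8-C2 drops to a single bond. The reacting atoms make a ring of four at the saddle point. I commit to that and move to geometry.

What is the carbon-carbon distance? The optimised saddle point has a C6-C2 distance of 1.49 Å at the transition state, against a C6-C2 distance of 1.45 Å at the product end of the path. The blind forecast of 1.95 Å for C6-C2 at the transition state came out 0.46 Å too long.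

Next the nitrogen pair. Here the calculation finds an N8-N7 distance of 2.09 Å, and the finished bond shows an N8-N7 distance of 1.50 Å at the product end of the path. On that contact, the blind forecast of 1.85 Å for N8-N7 at the transition state came out 0.24 Å too short.

How far has each bond come? I need a convention: charges are IAO charges and bond orders are Wiberg bond orders in the IAO basis, at B3LYP-D3(BJ)/def2-SVP. In that measure C6-C2 has made 86% of its change in bond order at the transition state, and N8-N7 has made 45% of its change in bond order. The sequence is plain, because the bond order of C6-C2 at the transition state, 0.86, is larger than that of N8-N7, 0.47. Averaged, the two forming bonds have made 65% of their change in bond order on average at the transition state. As to where the saddle point lies on the path, the blind forecast that the transition state would be late holds: the saddle point is late.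

The old double bonds are next. I find a C6-N7 bond order of 1.33 at the transition state and an N8-C2 bond order of 1.29.

Now the energies. The convention: barriers are counted from the minimum at the reactant end of the path; unless something else is named they are given in electronic energy, in the gas phase, at ωB97M-V/def2-TZVP//B3LYP-D3(BJ)/def2-SVP. The two ends of the path are separated by a reaction energy in electronic energy between the minima at the two ends of the path at ωB97M-V/def2-TZVP//B3LYP-D3(BJ)/def2-SVP in the gas phase that comes to 66.8 kcal/mol. The climb to the saddle point comes out as a barrier of 86.3 kcal/mol in electronic energy above the minimum at the reactant end of the path at ωB97M-V/def2-TZVP//B3LYP-D3(BJ)/def2-SVP in the gas phase. The blind forecast of 62.0 kcal/mol for the barrier in electronic energy above the minimum at the reactant end of the path at ωB97M-V/def2-TZVP//B3LYP-D3(BJ)/def2-SVP in the gas phase came out 24.3 kcal/mol too low.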